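`CC(=O)N(C)[C@@]1(C)C[C@:2]2(C)[N:6]=[N:9][C@H:3]1[N:1]=[N:7]2>>CC(=O)N(C)[C@@]1(C)C[C:2](C)=[N:6][N:9]=[CH:3]1.[N:1]#[N:7]`

`CC1(C)C[C@@:2]2(C)[N:6]=[N:9][C@@H:3]1[N:1]=[N:7]2>>CC1(C)C[C:2](C)=[N:6][N:9]=[CH:3]1.[N:1]#[N:7]`

One class holds both reactions shown: taken from left to right as drawn, either one is a retro-Diels-Alder loss of dinitrogen from the bridged adduct of an azine and an alkene or allene.

The acetyl(methyl)amino member and the methyl member share one skeleton, and the labelled atoms play the same part in each. The left-hand side of each reaction is a single molecule, a bridged bicycle with C2 and C3 as its bridgeheads. C2 carries a methyl group and C3 a hydrogen. Three bridges join these two atoms: the nitrogen pair N6 and N9, the nitrogen pair N7 and N1, and a two-carbon bridge made of a methylene on C2 and a quaternary carbon on C3. The right-hand side of each reaction is two molecules: dinitrogen, built from N1 and N7, and a monocycle. That monocycle is a six-membered ring with two adjacent nitrogens.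

C2-N7 and N1-C3 break. C2-N6 rises to a double bond, C3-N9 rises to a double bond, N7-N1 rises to a triple bond, and N9-N6 drops to a single bond.

The one group that differs sits on the quaternary carbon: an acetyl(methyl)amino group, joined through its nitrogen, in the acetyl(methyl)amino member, and a methyl group in the methyl member. On the left-hand side that carbon is bonded to C3, which places the changed group next to an atom whose bonds change, and the methylene stands between that carbon and C2. On the right-hand side the group keeps this place in the ring, on the carbon bonded to C3.

Both reaction energies are defined alike: the difference between the separate, relaxed molecules of the two sides, with the left-hand side subtracted; reaction energies are ranked with their signs, the more negative being the lower, and not ranked at 1.0 kcal/mol or less apart; neither kind of energy has structures of its own: structures and harmonic frequencies are those of B3LYP-D3(BJ)/def2-SVP; the level B3LYP-D3(BJ)/def2-SVP and the gas phase are common to the four reaction energies; a molecule's zero-point-corrected energy takes in, beside the electronic energy, the energy that its harmonic vibrations keep at absolute zero. The acetyl(methyl)amino member's reaction energy in electronic energy amounts to -34.0 kcal/mol, the methyl member's to -32.5 kcal/mol; the two differ by 1.5 kcal/mol, with the acetyl(methyl)amino member the lower. For the reaction energy in the zero-point-corrected energy the calculation returns -38.1 kcal/mol for the acetyl(methyl)amino member and -36.6 kcal/mol for the methyl member: a difference of 1.5 kcal/mol, and the acetyl(methyl)amino member lies lower. Run the methyl member's reaction forwards and the acetyl(methyl)amino member's backwards, on paper: the energy of that exchange is the methyl member's reaction energy less the acetyl(methyl)amino member's. The step from electronic energy to the zero-point-corrected energy changes the reaction energy of the acetyl(methyl)amino member by -4.1 kcal/mol and that of the methyl member by -4.1 kcal/mol: the difference stays at +1.5 kcal/mol, the same to the tenth. From 385 reactions of this class 416 pairs were formed and counted: the median sizes are 4.1 kcal/mol for the shift of a reaction energy and 0.1 kcal/mol for the change of a difference; in eight pairs out of ten the change stays at 0.2 kcal/mol or less; of 191 pairs with a lower member in electronic energy, that member is still the lower in the zero-point-corrected energy in 183, the other one in none, and the call is too close in 8; the pairs counted for the class include this pair. If a further pair from the class is to be judged, the difference in the zero-point-corrected energy can be put equal to the one in electronic energy, a rule that is off by 0.2 kcal/mol or less eight times out of ten; of the 191 ranked pairs the ranking survives in 183; one reaction energy alone shifts by 4.1 kcal/mol in the median, at least double the 0.1 kcal/mol of a difference; whether the harmonic treatment is right in itself, these counts do not say. The rule holds exactly here: the difference is the same to the tenth at both settings; the acetyl(methyl)amino member stays the lower member, in electronic energy and in the zero-point-corrected energy.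

How often such an estimate holds was counted on some computed cases of the class; for further cases it may hold less often.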